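The one bond to be broken in the reaction `C[Si](C)(C)[C@H:4]1[CH:9]=[CH:5][O:2]1>>C[Si](C)(C)/[CH:4]=[CH:9]/[CH:5]=[O:2]` is O2-C4, and no bond has to be made between atoms that are unbonded in the reactant. As drawn, from left to right, this step is a four-electron ring opening of a 2H-oxete. The reactant is a neutral four-membered ring of O2, C4, C9 and C5, and its one carbon-carbon double bond is C5-C9. O2 is bonded to both C4 and C5 within the ring, and the link from O2 to C5 gives the ring an enol ether unit. C4 is the saturated ring carbon: it carries O2, C9, one hydrogen and a trimethylsilyl group. C4 is a stereocentre as drawn. C9 and C5 each carry one hydrogen. The silicon stands outside the ring, bonded to C4 and to three methyl groups. The product is an isomer of the reactant: each hydrogen stays on its carbon, and the silicon stays on C4. O2-C4 breaks, so the ring opens to a chain that runs from C4 through C9 and C5 to O2. C5-C9 drops to a single bond. C9-C4 rises to a double bond, drawn E, with the trimethylsilyl group and C5 on opposite sides. O2-C5 rises to a double bond, and C5 now bears a terminal oxygen and one hydrogen as an aldehyde carbon. C4 now bears the trimethylsilyl group and one hydrogen on an alkene carbon, and the stereocentre is gone. Geometries from B3LYP-D3(BJ)/def2-SVP; on them electronic energies in the gas phase, barriers from the reactant at its lowest located minimum. The barrier of this step: 31.4 kcal/mol at M06-2X/def2-TZVP; 28.3 kcal/mol at ωB97M-V/def2-TZVP; the move, -3.1 kcal/mol. For that change the class's median is -2.7 kcal/mol over 206 steps computed alike; eight of ten lie between -3.1 kcal/mol and -2.3 kcal/mol; this step lies at the lower edge of that span. In eight of ten or more of these steps the class's median, added to the barrier at M06-2X/def2-TZVP, gave the barrier at ωB97M-V/def2-TZVP to within 0.4 kcal/mol: on a next step of the class computed alike allow for that much. On this step itself 31.4 kcal/mol with the median added gives 28.7 kcal/mol, 0.4 kcal/mol from the 28.3 kcal/mol at ωB97M-V/def2-TZVP: within that allowance.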